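`C/[C:1](=[CH:7]/[CH:2]=[CH2:3])[CH:6]=[CH2:5]`

What exactly happens to the bonds when this methyl-substituted triene closes into a ring? Start with the drawing, where the one substituent, a methyl group, sits on C1: `C/[C:1](=[CH:7]/[CH:2]=[CH2:3])[CH:6]=[CH2:5]>>C[C:1]1=[CH:6][CH2:5][CH2:3][CH:2]=[CH:7]1`. The step drawn here, read from left to right, is a 6 pi electrocyclic ring closure. The reactant, `[CH2:3]=[CH:2]/[CH:7]=[C:1](/C)[CH:6]=[CH2:5]`, is an open chain of six carbons, running C5, C6, C1, C7, C2, C3. It has three double bonds: C6-C5 at one end of the chain, C7-C1 in the middle, and C3-C2 at the other end. The two atoms that join are the chain ends, C3 and C5. Each is a methylene end, carrying two hydrogens and no substituent. Next to them stand C2 and C6, each with one hydrogen, and C7 carries one hydrogen as well. C1 has no hydrogen, and its methyl group sits on neither of the two atoms that join.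

The middle double bond is drawn with a definite geometry. Across C7-C1, the methyl group stands opposite C2, and C6 stands on the same side as C2. The two arms of the chain, ending in C5 and C3, therefore lie on one side of that double bond.

One bond forms: C3-C5, the new bond, closes the chain. C6-C5, C3-C2 and C7-C1 each drop to a single bond, while C2-C7 and C1-C6 each rise to a double bond. The product, `C[C:1]1=[CH:6][CH2:5][CH2:3][CH:2]=[CH:7]1`, has a new six-membered ring, in which C3 and C5 are bonded to each other and each bears two hydrogens, and C1 bears the methyl group on a ring double bond.

Counted from the reactant at its lowest located minimum: electronic energies, gas phase, geometries from B3LYP-D3(BJ)/def2-SVP throughout. -1.5 kcal/mol: by so much this step's barrier moves from B3LYP/def2-SVP, 30.4 kcal/mol, to B3LYP-D3(BJ)/def2-SVP, 28.9 kcal/mol. Its class, 171 steps computed alike, has a median of -1.5 kcal/mol for that change, with eight of ten from -3.3 kcal/mol to -1.0 kcal/mol: this step lies inside that span. For a next step of this class computed alike: add the class's median to the barrier at B3LYP/def2-SVP and allow for 1.8 kcal/mol: so near the sum came to the barrier at B3LYP-D3(BJ)/def2-SVP in eight of ten or more of these steps. Held against this step: the sum, 28.9 kcal/mol, lies 0.0 kcal/mol from the barrier at B3LYP-D3(BJ)/def2-SVP, 28.9 kcal/mol: inside the allowance.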